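In `C1CC1[C:5]([CH:6]=[CH2:9])=[CH2:7].C=C[CH:1]=[O:4]>>C=C[C@@H:1]1[CH2:7][C:5](C2CC2)=[CH:6][CH2:9][O:4]1`, the bonds to be made are C7-C1 and C9-O4. As drawn, from left to right, this step is a hetero-Diels-Alder reaction of a diene with a heterodienophile. The diene `[CH2:9]=[CH:6][C:5](=[CH2:7])C1CC1` carries a cyclopropyl group on C5. Its four diene carbons are C7, C5, C6 and C9, with double bonds at C7-C5 and C6-C9 and the single bond C5-C6 between them. C7 and C9 are methylene ends, and C6 bears one hydrogen. The heterodienophile `C=C[CH:1]=[O:4]` is an aldehyde with a vinyl group on its carbonyl carbon C1, which also bears one hydrogen, and its reacting double bond is C1-O4. The drawing has no bond that breaks outright: C1-O4, C7-C5 and C6-C9 each drop to a single bond, and C5-C6 rises to a double bond. The product `C=C[C@@H:1]1[CH2:7][C:5](C2CC2)=[CH:6][CH2:9][O:4]1` holds a new six-membered ring with one oxygen, O4, and one ring double bond, C5-C6. C1 now bears O4, C7, the vinyl group and a hydrogen, and is a stereocentre as drawn. Both barriers count from the separated molecules, at B3LYP-D3(BJ)/def2-SVP in the gas phase, with geometries and harmonic frequencies of that level; in this class two molecules meet at the saddle point. The energy that vibrations keep at absolute zero, the zero-point energy, differs between starting point and saddle point: that difference is added to the electronic barrier. This step's barrier goes from 20.0 kcal/mol in electronic energy to 21.8 kcal/mol with zero-point energy: by +1.8 kcal/mol. Over 630 counted steps of the class: a median correction of +2.0 kcal/mol, +1.4 kcal/mol to +2.5 kcal/mol for four in five; this step's correction lies inside that range. Adding 2.0 kcal/mol to the electronic barrier of each of these steps gave the one with zero-point energy to within 0.6 kcal/mol in at least four cases in five: the margin to keep. Checked on this step itself: 22.0 kcal/mol from the rule, 21.8 kcal/mol from the calculation, a distance of 0.2 kcal/mol, inside the margin.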